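Start with what is drawn. The reactant `C=C1[C-:1](C)[C@@H:9](O)[N+:5]1=C` is a ring of four atoms. C1 carries a methyl group and the formal negative charge. C9 carries a hydroxyl group and one hydrogen. N5 carries the formal positive charge and an exocyclic methylene group by a double bond. The fourth ring atom is a carbon that sits between C1 and N5 and bears its own exocyclic methylene group. C9 is thus bonded to both charged atoms of the ring.

The product `C=C(/[C:1](C)=[CH:9]\O)[N:5]=C` is an open chain with no formal charges. Reading one structure against the other, C9-N5 breaks, and the ring is gone. C1-C9 rises to a double bond, so the hydroxyl group ends up on an alkene carbon and the methyl group on its neighbour. N5 keeps its methylene group and stays attached to the former ring carbon. The whole event takes place among the four ring atoms.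

That leaves several things to ask. How high is the climb for opening this ring? Where on the way does the top lie? Does the path pass through any resting place? And where do C9 and N5 stand at the two ends of the change?

Two conventions are needed for the answers. For everything said about how strong a bond still is, by bond order is meant the Wiberg bond order in the IAO basis. For the energies, unless something else is named, an energy here is an electronic energy at B3LYP-D3(BJ)/def2-SVP in the gas phase, and a barrier is counted from the minimum at the reactant end of the path.

Begin at the reactant end and look at the bond between the hydroxyl-bearing carbon and the nitrogen. The calculation finds that at 2% of the stretch of the path in which the bonds change the electronic energy at B3LYP-D3(BJ)/def2-SVP in the gas phase is 5.0 kcal/mol above the minimum at the reactant end of the path, with C9-N5 at 1.59 Å (bond order 0.81).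

Next comes the question of the top. According to the calculation, the transition state lies at 35% of the stretch of the path in which the bonds change, and judged by how far the bond changes have come, the transition state is central. As for a resting place on the way, the calculation finds that the path has a single stage.

How far along is the ring bond when it has lost its grip to the midpoint? In the calculated path, C9-N5 is half changed at 41% of the stretch of the path in which the bonds change.

Now the height. Opening the ring costs, by the calculation, a 10.8 kcal/mol barrier in electronic energy above the minimum at the reactant end of the path at B3LYP-D3(BJ)/def2-SVP in the gas phase. On the same geometries the calculation also gives an 11.2 kcal/mol barrier in electronic energy above the minimum at the reactant end of the path at ωB97M-V/def2-TZVP//B3LYP-D3(BJ)/def2-SVP in the gas phase.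

What remains is the product end, where the thing to look at is again the gap between C9 and N5 and the energy of the opened chain. There the calculation finds that at 98% of the stretch of the path in which the bonds change the electronic energy at B3LYP-D3(BJ)/def2-SVP in the gas phase is -15.7 kcal/mol above the minimum at the reactant end of the path, with C9-N5 at 2.36 Å (bond order 0.05).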